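Let us read the board from the left. We have the diene `CS(=O)(=O)[C:7]([CH:9]=[CH2:8])=[CH2:6]`, with its methylsulfonyl group on the inner carbon C7. C6 is the methylene end joined to C7, and C8 is the other methylene end, joined to C9. Opposite it stands the aldehyde `Clc1ccccc1[CH:1]=[O:4]`: C1 is the carbonyl carbon, O4 its oxygen, and a 2-chlorophenyl group sits on C1, with the chlorine on the ring carbon beside the point of attachment. The second member carries `c1coc([CH:1]=[O:4])n1`, with an oxazol-2-yl group on C1, attached through the ring carbon between the nitrogen and the oxygen.

Two bonds form, C8-C1 and C6-O4, and a ring of six atoms closes. C1-O4 drops to a single bond, C7-C6 drops to a single bond, C8-C9 drops to a single bond, and C9-C7 rises to a double bond. The one change stands directly on C1, a carbon that takes on a new bond.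

From the structures one would expect the chlorine beside the point of attachment to cost energy at the transition state. The forecaster reasoned that the slim, flat oxazol-2-yl ring would escape that cost. It argued that the ring nitrogen and oxygen would pull electrons away and make C1 a better target for C8. The forecaster concluded that the oxazol-2-yl member would have the lower barrier, and that the two effects would combine into a margin worth naming.

Energies are given in electronic energy at ωB97M-V/def2-TZVP//B3LYP-D3(BJ)/def2-SVP in the gas phase and a barrier is counted from the separated molecules, unless something else is named. The blind forecast that the oxazol-2-yl member would have the lower barrier does not hold: the barrier in electronic energy above the separated molecules at ωB97M-V/def2-TZVP//B3LYP-D3(BJ)/def2-SVP in the gas phase for the 2-chlorophenyl member, 17.8 kcal/mol, is lower than that for the oxazol-2-yl member, 19.1 kcal/mol. In the calculation, the barrier in electronic energy above the separated molecules at ωB97M-V/def2-TZVP//B3LYP-D3(BJ)/def2-SVP in the gas phase of the oxazol-2-yl member lies 1.3 kcal/mol above that of the 2-chlorophenyl member. As for the size of that gap, the blind forecast of 2.0 kcal/mol for the gap by which the oxazol-2-yl member would lie below the other, both barriers taken in electronic energy above the separated molecules at ωB97M-V/def2-TZVP//B3LYP-D3(BJ)/def2-SVP in the gas phase, came out 3.3 kcal/mol too large.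

Now the transition states. By bond order is meant the Wiberg bond order in the IAO basis, by charge the IAO charge, at B3LYP-D3(BJ)/def2-SVP. The group stands on C1, and we look at that atom now. The calculation finds that the charge on C1 at the transition state of the oxazol-2-yl member, 0.14 e, is more negative than that at the transition state of the 2-chlorophenyl member, 0.17 e.

Next we take the two forming bonds, C8-C1 and C6-O4, one against the other. At the transition state of the oxazol-2-yl member, C6-O4 and C8-C1 are about equally far along. How evenly do the two bonds change across the pair? The synchronicity at the transition state of the oxazol-2-yl member, 0.98, is larger than that at the transition state of the 2-chlorophenyl member, 0.86. For the rest of the reacting core, the two members are about the same in the mean share of their change in bond order that the two forming bonds have made, the charge on C8, the charge on C6 and the charge on O4, all at the transition state. As for the place of the saddle point on the path, the transition state is central in both members.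

Where does the step end? The reaction energy in electronic energy between the separate, relaxed molecules of the two sides at ωB97M-V/def2-TZVP//B3LYP-D3(BJ)/def2-SVP in the gas phase for the oxazol-2-yl member, -31.7 kcal/mol, is lower than that for the 2-chlorophenyl member, -29.5 kcal/mol.

One more look at the barriers, with the energies taken from the geometry's own method: the barrier in electronic energy above the separated molecules at B3LYP-D3(BJ)/def2-SVP in the gas phase for the 2-chlorophenyl member, 10.8 kcal/mol, is lower than that for the oxazol-2-yl member, 13.2 kcal/mol.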